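`C[C:6](=O)[N:7](C)[CH2:4][C:1](N)=O`

Two amide groups meet at the methylene carbon C4 in the reaction `C[C:6](=O)[N:7](C)[CH2:4][C:1](N)=O>>C[N:7]=[CH2:4].C[C:6](=O)[C:1](N)=O`: N7 is the nitrogen of a tertiary amide and bears a methyl group besides C4, C6 is the carbonyl carbon of that amide and bears a methyl group and an oxygen, and C1, bonded to C4, is the carbonyl carbon of a primary amide, with its oxygen and its amino group. A carbon-carbon bond forms, a carbon-carbon bond breaks, a carbon-nitrogen bond breaks and a carbon-nitrogen single bond becomes a double bond: this step and the other members of its class, steps that start from one molecule, taken from two public data sets and computed anew, share this pattern of bonds. For the class it counts which bonds change and which of them share an atom, nothing else in the molecule; no member has more than 10 non-hydrogen atoms. Of the bonds at C4, C4-C1 breaks, and at N7 the bond N7-C6 breaks. C6-C1 forms in the same step, and C4-N7 rises to a double bond. At the saddle point the reacting atoms C1, C4, N7 and C6 form a ring of four atoms. The single reactant molecule yields two product molecules. In `[CH2:4]=[N:7]C` the new double bond joins the methylene end C4 to N7, which now bears the methyl group as its one further substituent. In `C[C:6](=O)[C:1](N)=O` the new bond C6-C1 links C6, now a ketone carbon, directly to the amide carbon C1. The two barriers told here count from the minimum at the reactant end of the path; in this class one molecule passes through the saddle point; all at B3LYP-D3(BJ)/def2-SVP in the gas phase, the geometries and harmonic frequencies too. Vibrations keep half a quantum each even at absolute zero: the zero-point energy; its change on the way to the saddle point goes into the barrier. This step has an electronic barrier of 91.3 kcal/mol; with zero-point energy it stands at 87.9 kcal/mol: a correction of -3.4 kcal/mol. Counted over 151 of the class's steps, the correction has a median of -3.2 kcal/mol; the middle four fifths reach from -4.2 kcal/mol to -2.4 kcal/mol; the step told here lies inside that range. An estimate for a further step of the class: its electronic barrier with 3.2 kcal/mol taken off, give or take 1.0 kcal/mol; at least four counted steps in five bear that out. Checked on this step itself: 88.1 kcal/mol from the rule, 87.9 kcal/mol from the calculation, a distance of 0.2 kcal/mol, inside the margin.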